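`COC(=O)C[C:9]#[N+:3][S-:6].C[Se][CH:8]=[CH2:2]>>COC(=O)C[C:9]1=[N:3][S:6][CH2:2][C@H:8]1[Se]C`

`COC(=O)C[C:9]#[N+:3][S-:6].CS[CH:8]=[CH2:2]>>COC(=O)C[C:9]1=[N:3][S:6][CH2:2][C@@H:8]1SC`

The two reactions drawn here belong to one class: read from left to right, each is a 1,3-dipolar cycloaddition of a nitrile sulfide to an alkene.

The single change between the two structures lies in the alkene: the methylseleno member carries a methylseleno group on C8, and the methylthio member carries a methylthio group on that atom. The other molecule is the same nitrile sulfide in both reactions. Its C9 is triply bonded to N3, N3 bears a formal positive charge, and the terminal S6 bears a formal negative charge. A methylene group links C9 to a methyl ester. In each alkene, C8 also holds one hydrogen and is doubly bonded to C2, a methylene end. Two bonds form in each reaction, C9-C8 and S6-C2, and no bond breaks as drawn. C9-N3 is drawn as a double bond in the product, and C8-C2 drops to a single bond. The varied group is therefore attached directly to a reacting atom, C8, which receives a new bond to C9; the selenium or sulfur atom of that group itself neither makes nor loses a bond. Each product is a five-membered ring of three carbons, one nitrogen and one sulfur. In that ring, C8 bears the methylseleno or methylthio group, and C9 bears the ester side chain.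

A barrier means, for both members, the height above the separated molecules; the barriers are told in electronic energy, all of them at B3LYP-D3(BJ)/def2-SVP; each structure is the one optimised in the gas phase, and the solvent model is laid on it by a single point; which barrier is the lower is said only for gaps over 1.0 kcal/mol.

The methylseleno member comes to a barrier of 2.0 kcal/mol in the gas phase, the methylthio member to one of 3.4 kcal/mol, a gap of 1.4 kcal/mol with the methylseleno member as the lower.

In a conductor-like polarizable continuum model of toluene, the methylseleno member has a barrier of 4.6 kcal/mol and the methylthio member one of 5.8 kcal/mol; the methylseleno member's is the lower by 1.2 kcal/mol.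

With the change of medium the methylseleno member's barrier moves by +2.6 kcal/mol and the methylthio member's by +2.4 kcal/mol: the gap (the methylthio member's barrier less the methylseleno member's) goes from +1.4 kcal/mol to +1.2 kcal/mol and so moves by 0.2 kcal/mol.

Across 522 counted pairs of 364 reactions in this class, the sizes of the moves have these medians: 1.5 kcal/mol for a barrier, 0.3 kcal/mol for a gap; for eight of ten gaps the move is 0.6 kcal/mol or less; where the gap is called in the gas phase, in 284 pairs, the order holds in the conductor-like model of toluene in 258, turns in none and is too close to call in 26; this pair is one of those counted.

For a further pair of this class, carry the gap over from the gas phase to the conductor-like model of toluene unchanged and allow 0.6 kcal/mol, which covers eight cases of ten; a barrier by itself moves by 1.5 kcal/mol in the median, at least twice as far as a gap (0.3 kcal/mol); these numbers are on the change of medium alone, not on how true the continuum model is.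

For this pair the gap's move is 0.2 kcal/mol: within the 0.6 kcal/mol of eight in ten; the pair's order holds: the methylseleno member has the lower barrier in the gas phase and in the conductor-like model of toluene.

How often such an estimate holds was counted on some computed cases of the class; for further cases it may hold less often.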